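`Fc1c(F)c(F)c([N:4]=[N+:7]=[N-:9])c(F)c1F.O=C1OC(=O)[CH:3]=[CH:1]1`

Which groups sit at the reacting atoms? N4 of the azide carries a ring with five fluorines, and N9 is the bare end of the chain N4, N7, N9. C1 and C3 are the two hydrogen-bearing carbons of a double bond, and each is joined to a carbonyl carbon of a five-membered anhydride ring. The reaction as drawn is `Fc1c(F)c(F)c([N:4]=[N+:7]=[N-:9])c(F)c1F.O=C1OC(=O)[CH:3]=[CH:1]1>>O=C1OC(=O)[C@H:3]2[N:9]=[N:7][N:4](c3c(F)c(F)c(F)c(F)c3F)[C@@H:1]12`.

The step drawn here, read from left to right, is a 1,3-dipolar cycloaddition of an azide to an alkene.

Which bonds change? N4-C1 forms, and N9-C3 forms. C1-C3 drops to a single bond, and so does N4-N7. The product holds a new five-membered ring of three nitrogens and two carbons, fused to the anhydride ring.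

How high should the climb be? The forecaster reasoned that the two carbonyl groups would leave the double bond strongly electron-poor. It thought that the fluorinated ring would withdraw electron density from the azide and slow the addition. It concluded that the anhydride would hold the barrier down.

And the energy of the whole step? The forecaster reasoned that the step would trade a pi bond and the delocalisation of the azide for two sigma bonds. The forecaster expected the fusion of the two rings to cost little energy. It expected the step to release energy.

Now the climb itself. The level is ωB97M-V/def2-TZVP//B3LYP-D3(BJ)/def2-SVP in the gas phase, the energies are given in electronic energy and a barrier is counted from the separated molecules, unless something else is named. The calculation gives a barrier that comes to 14.6 kcal/mol above the separated molecules, in electronic energy at ωB97M-V/def2-TZVP//B3LYP-D3(BJ)/def2-SVP in the gas phase. The blind forecast of 18.0 kcal/mol for the barrier in electronic energy above the separated molecules at ωB97M-V/def2-TZVP//B3LYP-D3(BJ)/def2-SVP in the gas phase was 3.4 kcal/mol too high.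

What does the same saddle point come to in other kinds of energy? Zero-point energy enters with a barrier that comes to 15.6 kcal/mol above the separated molecules, in electronic energy with zero-point energy at ωB97M-V/def2-TZVP//B3LYP-D3(BJ)/def2-SVP in the gas phase. Enthalpy comes next, with a barrier that comes to 15.1 kcal/mol above the separated molecules, in enthalpy at ωB97M-V/def2-TZVP//B3LYP-D3(BJ)/def2-SVP in the gas phase. Free energy brings a barrier that comes to 28.4 kcal/mol above the separated molecules, in free energy (harmonic, 1 atm) at ωB97M-V/def2-TZVP//B3LYP-D3(BJ)/def2-SVP in the gas phase. The treatment of low modes brings a barrier that comes to 29.6 kcal/mol above the separated molecules, in free energy (low modes after Grimme, 1 atm) at ωB97M-V/def2-TZVP//B3LYP-D3(BJ)/def2-SVP in the gas phase.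

What changes with the standard state? A standard state for dissolved molecules fixes the concentration of each species at a molar value, and the free energy refers to that. The harmonic treatment at this standard state gives a barrier that comes to 26.5 kcal/mol above the separated molecules, in free energy (harmonic, 1 M) at ωB97M-V/def2-TZVP//B3LYP-D3(BJ)/def2-SVP in the gas phase. The low-mode treatment there gives a barrier that comes to 27.7 kcal/mol above the separated molecules, in free energy (low modes after Grimme, 1 M) at ωB97M-V/def2-TZVP//B3LYP-D3(BJ)/def2-SVP in the gas phase.

Where does the step lead? The path shows a -12.9 kcal/mol reaction energy between the minima at the two ends of the path, in electronic energy at B3LYP-D3(BJ)/def2-SVP in the gas phase. It also shows a -18.5 kcal/mol reaction energy between the minima at the two ends of the path, in electronic energy at ωB97M-V/def2-TZVP//B3LYP-D3(BJ)/def2-SVP in the gas phase. The calculation adds a -23.9 kcal/mol reaction energy between the separate, relaxed molecules of the two sides, in electronic energy at ωB97M-V/def2-TZVP//B3LYP-D3(BJ)/def2-SVP in the gas phase. The blind forecast of -25.0 kcal/mol for the reaction energy in electronic energy between the separate, relaxed molecules of the two sides at ωB97M-V/def2-TZVP//B3LYP-D3(BJ)/def2-SVP in the gas phase was 1.1 kcal/mol too low, which counts as a hit.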